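The bonds to make and to cut back in `CC/[CH:9]=[CH:7]/C(=[OH+])[C:3](Cl)=[CH2:6]>>CC[C@H:9]1[CH2:6][C+:3](Cl)C(O)=[CH:7]1` lie between C6 and C9, between C6 and C3, and between C7 and C9. The step drawn here, read from left to right, is a Nazarov cyclisation. The starting cation is a ketone with a proton on its oxygen, and the carbonyl carbon, which carries no label, has an alkene arm on each side. One arm is the double bond from C7 to C9, drawn trans, with one hydrogen on each of those carbons and an ethyl group on C9. The other arm is the double bond from C3 to C6: C3 carries a chlorine atom, and C6 is a methylene end with two hydrogens. The formal positive charge stands on the oxygen. C6 and C9 are the outer ends of the two arms, and three atoms lie between them in the reactant. C6-C9 is the one new bond, and it closes a five-membered ring of C3, C6, C9, C7 and the carbon bearing oxygen. C6-C3 drops to a single bond, and C7-C9 drops to a single bond. In the product, C9 is a stereocentre bearing the ethyl group and one hydrogen, C6 is a ring methylene, C3 holds the chlorine and the formal positive charge, the oxygen is a neutral hydroxyl group, and the ring's double bond stands between C7 and the carbon bearing that hydroxyl group. Count the hydrogens and every atom is still there: reactant and product are isomers, each with a single positive charge. Gas phase, electronic energies, barriers from the reactant at its lowest located minimum; the geometries come from B3LYP-D3(BJ)/def2-SVP. 22.4 kcal/mol at B3LYP-D3(BJ)/def2-SVP, 21.0 kcal/mol at ωB97M-V/def2-TZVP: this step's barrier moves by -1.4 kcal/mol between the two. That move has a median of -1.2 kcal/mol in its class (130 steps computed alike) and runs from -3.5 kcal/mol to +0.6 kcal/mol in eight of ten: this step lies inside that span. The barrier at B3LYP-D3(BJ)/def2-SVP with the class's median added came within 2.3 kcal/mol of the barrier at ωB97M-V/def2-TZVP in eight of ten or more of these steps: allow for as much on a next step of the class. This step's own sum, 21.2 kcal/mol, misses its barrier at ωB97M-V/def2-TZVP by 0.2 kcal/mol: within the allowance; with nothing added the two barriers lie 1.4 kcal/mol apart; this step is one of the 130 steps counted.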